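Let us put the reaction on the board as drawn: `N#CC[N:3]=[N+:5]=[N-:8].COB(OC)[CH:9]=[CH2:1]>>COB(OC)[C@H:9]1[N:3](CC#N)[N:5]=[N:8][CH2:1]1`. Of the three nitrogens of the azide group, is it the central one, drawn with the positive formal charge, whose charge changes most on the way to the transition state?

An azide that bears a cyanomethyl group meets a vinyl group that sits on a dimethoxyboryl group. Two bonds form, N3-C9 and N8-C1, and a ring of five atoms closes. For our names, partner A is `N#CC[N:3]=[N+:5]=[N-:8]`, which bears N3, N5 and N8, and partner B is `[CH2:1]=[CH:9]B(OC)OC`, which bears C1 and C9. We also keep in mind that where the path begins, the two partners lie side by side in one complex.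

In e, and in the order reactant end of the path, transition state, product end, the labelled atoms bear these IAO charges, at B3LYP-D3(BJ)/def2-SVP: N3 -0.28, -0.20, -0.10; N5 0.33, 0.18, -0.03; N8 -0.17, -0.15, -0.19; C9 -0.29, -0.23, -0.20; C1 -0.25, -0.26, -0.17.

N5 is the middle nitrogen of the azide group, with N3 on one side and N8 on the other, and on the way to the transition state N5 has become more negative by 0.15 e: the largest such shift among the labelled atoms. The larger part of the shift in charge on the labelled atoms takes place after the transition state.

Again reactant end, transition state, product end of the path: the Wiberg orders (IAO basis, at B3LYP-D3(BJ)/def2-SVP) of the bonds that change: N3-C9 0.00, 0.29, 0.94; N8-C1 0.00, 0.39, 0.99; N3-N5 1.52, 1.41, 1.16; C9-C1 1.94, 1.52, 0.99; N5-N8 2.32, 2.09, 1.80.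

N8 is the terminal nitrogen of the azide group and C1 the methylene end of the vinyl group; the transition state has a single imaginary frequency of 355i cm-1; of the stretching of the two forming bonds in that mode N8-C1 makes up the largest share, 63%. The azide group and the vinyl group both have to change shape on the way: to reach its shape at the transition state partner A needs 21.8 kcal/mol of electronic energy and partner B 6.2 kcal/mol at B3LYP-D3(BJ)/def2-SVP in the gas phase: the larger part of the distortion is partner A's. Against that cost the azide group and the vinyl group show an electronic interaction energy of -20.1 kcal/mol between the two distorted partners at the transition state at B3LYP-D3(BJ)/def2-SVP in the gas phase. The Wiberg orders of an atom's own changing bonds, summed at the reactant end of the path, then at the transition state, then at the product end: N5 (N3-N5 and N5-N8): 3.84, 3.50, 2.96, with a value at the transition state that is neither its lowest nor its highest by as much as 0.10.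

For the closing of the ring by N3-C9 and N8-C1 the calculation gives a barrier of 15.6 kcal/mol in electronic energy above the separated molecules at ωB97M-V/def2-TZVP//B3LYP-D3(BJ)/def2-SVP in the gas phase.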